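Read as drawn, the step `O=[C:2]=[CH2:9].CC(C)[C:5](C)=[C:1]=O>>CC(C)[C@:5]1(C)[C:2](=O)[CH2:9][C:1]1=O` joins two ketenes that carry different groups on their terminal carbons. In the unsubstituted partner, `[CH2:9]=[C:2]=O`, the terminal carbon C9 bears two hydrogens, and its neighbour C2 bears the carbonyl oxygen. In the other partner, `C[C:5](=[C:1]=O)C(C)C`, the terminal carbon C5 bears a methyl group and an isopropyl group, and its neighbour C1 bears the second carbonyl oxygen. C1 and C2 each have two neighbours, one carbon and one oxygen, and each stands in two double bonds. C9 and C5 each have three neighbours and one double bond, the one to the carbonyl carbon of their own molecule.

The product, `CC(C)[C:5]1(C)[C:2](=O)[CH2:9][C:1]1=O`, is a four-membered carbon ring with two ketone groups on opposite corners. Reading round that ring gives the connections: C5, then C2, then C9, then C1, and back to C5. Each terminal carbon has bonded to the carbonyl carbon of the other ketene, and neither ketene keeps its original carbon-carbon double bond. C9 stands between the two carbonyl carbons and keeps its two hydrogens. C5 stands between them as well, keeps its methyl and isopropyl groups, and has four carbon neighbours in the product. Both oxygens stay on the carbons that bore them in the reactants, as ketone oxygens. The product holds every atom of both ketenes. Two new carbon-carbon bonds are needed, and two carbon-carbon double bonds have to give way to single bonds in this one step. How high is the barrier to that reorganisation?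

No structure was relaxed in a solvent: each number there rests on single points at the gas-phase geometries and is set against the gas phase; energies are electronic, at B3LYP-D3(BJ)/def2-SVP, the barrier counted from the complex of the two partners; 0.5 kcal/mol or less counts as about the same. For this step the calculation arrives at a barrier of 24.3 kcal/mol in the gas phase. With the conductor-like model, acetonitrile lowers the barrier by 7.2 kcal/mol; toluene lowers it by 3.7 kcal/mol. C5, with its methyl and isopropyl groups, is the one alkyl-substituted carbon among the reacting atoms. With SMD, acetonitrile lowers the barrier by 8.1 kcal/mol; toluene lowers it by 4.3 kcal/mol. The two continuum models part most for acetonitrile: SMD gives a barrier 0.9 kcal/mol lower than the conductor-like model. Charges are IAO charges. The labelled atoms are the carbons C1, C2, C5 and C9, the ring carbons of the drawn product; C9-C1 and C2-C5 form at them, C9-C2 drops to a single bond, and C5-C1 drops to a single bond. Signs aside, the labelled atoms bear 0.24 e less charge at the transition state than at the reactant end of the path. Take 100 steps computed alike whose labelled atoms bear over 0.10 e less charge, signs aside, at the transition state: acetonitrile in the conductor-like model lowers the barrier in 31 of them, leaves it about the same in 36 and raises it in 33; this step is among the 31 with the lower barrier; in SMD acetonitrile lowers this step's barrier.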